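What a forecaster could see here was the drawn reaction and the bonds that change, with no computed energy, length or charge: `S(c1ccc2N(C(=O)[CH2:7][Cl:8])CCCc2c1)(N1C(=O)N[C@@H](c2ccccc2)C1)(=O)=O.C[S-:2]>>[C@H]1(c2ccccc2)CN(S(c2cc3CCCN(C(=O)[CH2:7][S:2]C)c3cc2)(=O)=O)C(=O)N1.[Cl-:8]`. The step is a displacement of chloride from a chloroacetamide by a thiolate. In the substrate, C7 is a methylene carbon bonded to Cl8 and to the amide carbonyl carbon. The amide nitrogen belongs to a six-membered ring fused to a benzene ring. A sulfonyl group joins that benzene ring to a five-membered cyclic urea that carries a phenyl group. In the methanethiolate, S2 bears the negative charge. C7-S2 forms and C7-Cl8 breaks.

The forecaster reasoned that sulfur would attack C7 from the rear and expel chloride in a single step. It thought sulfur a soft, polarizable and strong nucleophile and chloride a decent leaving group. It reasoned that the adjacent carbonyl would lower the barrier further through its low-lying empty orbital. It thought the electron-poor aryl sulfonyl framework would also stabilize the negative charge. It pictured the naked anion binding to the substrate beforehand, and it argued that this stabilization would add to the barrier. The forecaster expected a strongly exothermic step because a carbon-sulfur bond would form and chloride would be released. It concluded that the transition state should be early to moderately early. It expected C7-Cl8 to be moderately stretched and C7-S2 to be long.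

The source of energies and geometries is a neural network potential named OrbMol v2. Barriers count from the complex of both partners, in gas-phase electronic energy, unless noted. How high does the step stand? The calculation returns a 2.1 kcal/mol barrier. The blind forecast of 8.5 kcal/mol for the barrier lies 6.4 kcal/mol over the calculated value. The path was traced from a single initial conformer.

Next comes the geometry of the saddle point. GFN2-xTB supplied charges and Wiberg bond orders. The three reacting atoms are described by an angle S2-C7-Cl8 of 172° at the transition state. For the bond to sulfur, the product side has a C7-S2 length of 1.81 Å at the product end of the path. The saddle point carries a bond order of 0.26 for C7-S2 in the transition state, and its computed structure has a C7-S2 separation of 2.59 Å in the transition structure. The guess of 2.52 Å for C7-S2 is 0.07 Å shorter than the calculated value.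

For the bond to chlorine, the reactant side has C7-Cl8 at 1.85 Å at the path's reactant end. The saddle point carries a bond order of 0.60 for C7-Cl8 at the saddle point, and the same structure has C7-Cl8 measuring 2.09 Å at the saddle point. The guess of 2.20 Å for C7-Cl8 is 0.11 Å longer than the calculated value. The potential mimics ωB97M-V/def2-TZVPD.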